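A: Begin with what the forecaster could see: the structures as drawn, the bonds that change, the level and the medium. It could see no number of the calculation, and every length and energy in its forecast had to come from reasoning alone.

A: The step is `C[C@H:3]1[CH:5]=[C:7](c2ncco2)[CH2:6][C:2](=O)[O:8]1>>C/[CH:3]=[CH:5]/[C:7](c1ncco1)=[CH2:6].O=[C:2]=[O:8]`.

B: Read me the left side.

A: A six-membered ring of O8, C2, C6, C7, C5 and C3. The ring holds an ester group: C2 carries the carbonyl oxygen and is bonded to O8. C3 bears a methyl group and a hydrogen. C6 is a methylene. C7 bears the oxazole ring and is double-bonded to C5.

B: And the right side?

A: Two molecules, a diene and carbon dioxide. C6-C2 and C3-O8 break. C6-C7 rises to a double bond, C5-C3 rises to a double bond, and C7-C5 drops to a single bond. O8-C2 rises to a double bond.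

A: The step drawn here, read from left to right, is a retro-hetero-Diels-Alder loss of carbon dioxide from a 3,6-dihydro-2-pyranone to a diene.

B: What did the forecaster reason about the two breaking bonds?

A: The forecaster reasoned that the carbon-oxygen bond would be the weaker and more polar of the two. It expected the methyl-bearing carbon to tolerate partial positive charge as that bond stretched. It also expected the oxygen side to take up negative charge. The forecaster concluded that the carbon-oxygen separation should exceed the carbon-carbon separation at the saddle point.

B: And the height of the climb?

A: The forecaster thought that the oxazole ring should lower the barrier by extending the conjugation of the emerging diene. It expected the methyl group to help in the same direction. The forecaster guessed a single figure for the barrier from these effects.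

B: What look did it give the saddle point?

A: The forecaster reasoned that the stability of carbon dioxide should pull the saddle point toward the reactant side, and that the bonds would still need to lengthen before the electron shift could complete. It concluded that the saddle point would stand midway between reactant and products in bond reorganization.

B: Then the calculation. Take C6-C2.

A: The optimised structures give a C6-C2 distance of 1.52 Å at the reactant end of the path and a C6-C2 distance of 1.72 Å at the transition state. The forecast of 2.10 Å for C6-C2 came out 0.38 Å too long.

B: And C3-O8?

A: This bond shows a C3-O8 distance of 1.44 Å at the reactant end of the path and a C3-O8 distance of 2.24 Å at the transition state. The forecast of 2.25 Å for C3-O8 came out 0.01 Å too long, which counts as a hit.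

B: How high is the climb?

A: What follows is free energy (harmonic, 1 M) at ωB97M-V/def2-TZVP on geometries from B3LYP-D3(BJ)/def2-SVP in the gas phase wherever nothing else is named, with each barrier counted from the reactant at its lowest located minimum. The balance of the step comes to a -7.2 kcal/mol reaction energy in free energy (harmonic, 1 M) between the separate, relaxed molecules of the two sides at ωB97M-V/def2-TZVP//B3LYP-D3(BJ)/def2-SVP in the gas phase. Crossing the step costs a barrier in free energy (harmonic, 1 M) above the reactant at its lowest located minimum at ωB97M-V/def2-TZVP//B3LYP-D3(BJ)/def2-SVP in the gas phase that comes to 39.3 kcal/mol. The blind forecast of 33.0 kcal/mol for the barrier in free energy (harmonic, 1 M) above the reactant at its lowest located minimum at ωB97M-V/def2-TZVP//B3LYP-D3(BJ)/def2-SVP in the gas phase came out 6.3 kcal/mol too low.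

B: Now the look of the saddle point. How far has each bond come?

A: Charges are IAO charges and bond orders are Wiberg bond orders in the IAO basis, at B3LYP-D3(BJ)/def2-SVP. The breaking pair carries a bond order of 0.67 for C6-C2 at the transition state and a bond order of 0.24 for C3-O8. The three other carbon-carbon bonds carry a bond order of 1.21 for C6-C7, a bond order of 1.46 for C5-C3 and a bond order of 1.37 for C7-C5. In the carbon dioxide unit the calculation has a bond order of 1.49 for O8-C2.

B: And measured against the whole change of each breaking bond?

A: C6-C2 stands at 30% of its change in bond order, and C3-O8 stands at 74% of its change in bond order. Along the path C6-C2 lags behind C3-O8. The path has a single stage.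

B: And the two as a pair?

A: On average the two breaking bonds stand at 52% of their change in bond order at the transition state. The blind forecast that the transition state would be central holds: this is a central transition state.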